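`CC(C)(C1CC1)[C:7]#[CH:9].C[S:8][OH:5]`

The bonds to be made, C9-H5 and C7-S8, and the bond to be broken, O5-H5, stand in the labelled reaction `CC(C)(C1CC1)[C:7]#[CH:9].C[S:8][OH:5]>>CC(C)(C1CC1)[C:7](=[CH2:9])[S@:8](C)=[O:5]`. As drawn, from left to right, this step is a syn addition of a sulfenic acid to an alkyne over five centres, giving the vinyl sulfoxide. Two molecules stand on the left. The alkyne `[CH:9]#[C:7]C(C)(C)C1CC1` has a terminal triple bond between C7 and C9; C9 bears one hydrogen, and C7 bears no hydrogen and is joined to a carbon that carries two methyl groups and a cyclopropyl ring. In the sulfenic acid `C[S:8][OH:5]`, S8 bears one methyl group and O5, and O5 bears H5. One molecule stands on the right, the vinyl sulfoxide `[CH2:9]=[C:7]([S@:8](C)=[O:5])C(C)(C)C1CC1`. H5 passes from O5 to C9, which appears in the product as a terminal methylene carbon with two hydrogens. C7 has three neighbours there: C9, S8 and the carbon with the two methyl groups and the ring. C9-C7, a triple bond in the alkyne, is drawn as a double bond in the product. S8 bears the methyl group, O5 and C7, its link to oxygen is drawn double, and the drawing specifies its configuration. The comparison is of electronic energies in the gas phase; each reaction energy is taken between the separate, relaxed molecules of the two sides; both levels are run on one set of geometries, from B3LYP-D3(BJ)/def2-SVP. The reaction energy of this step is -24.3 kcal/mol at B3LYP-D3(BJ)/def2-SVP, -27.1 kcal/mol at ωB97M-V/def2-TZVP: the reaction energy shifts by -2.8 kcal/mol. Over 289 counted steps of this class, the median shift is -4.4 kcal/mol, with eight of ten between -5.1 kcal/mol and -2.8 kcal/mol; this step is among those counted and lies at the upper end of that span. With a further step of this class in hand, the reaction energy at ωB97M-V/def2-TZVP is estimated as the one at B3LYP-D3(BJ)/def2-SVP less 4.4 kcal/mol, give or take 1.6 kcal/mol (how far the span above reaches from its median); what the margin covers is the shift's spread among the counted steps, not the error of either level. This step by the rule: -24.3 kcal/mol less 4.4 kcal/mol comes to -28.7 kcal/mol; at ωB97M-V/def2-TZVP the calculation gives -27.1 kcal/mol; 1.6 kcal/mol apart, inside the margin.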